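The five-membered ring with its adjacent oxygen and nitrogen, the methoxyphenyl group on that ring, and the aryl ring with its methyl, hydroxyl and isopropyl groups are the same on both sides of this step. The molecule is `[C:4](=[O:1])([NH:6][c:3]1c(C)cc(c(C(C)C)[cH:2]1)O)[CH2:7][C@@H]1CC(=NO1)c1ccc(cc1)OC`. The moving part is C4-N6, which joins the carbonyl carbon to the amide nitrogen. On C4 sit O1 and the methylene carbon C7; on N6 sit H6 and the ring carbon C3. No bond forms or breaks: this is a turn around the bond from carbon to nitrogen in an N-aryl amide. The drawing places the methyl group on the ring carbon next to C3 and the hydroxyl group opposite C3, with C2 on the other flank bearing hydrogen. OrbMol v2 (a neural network potential) produced both geometries and energies.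

The forecaster began from the usual amide arrangement, with C3 on the oxygen side, and judged the end form, with the ring opposite O1 and facing C7, to be the less favoured one, lying above the start. It reasoned that turning about C4-N6 broke the overlap between the nitrogen lone pair and the carbonyl. An aryl group on N6, it argued, lowered the cost relative to a simple alkyl amide, because the lone pair was already partly shared with the ring and, once freed at the transition state, could conjugate with it. The para hydroxyl group, in its view, made the ring a poorer acceptor and weakened that help a little, while the ortho methyl group twisted the ring and reduced conjugation, though the hydrogen at the other ortho position left room for partial alignment. The isopropyl group seemed remote, and the flexible side chain on C7 seemed to add only minor effects. It also expected C4-N6 to lose its partial double-bond character at the transition state and the nitrogen to pyramidalise.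

The calculation ran from the first minimum through the transition state to the second minimum. In the first minimum C3 stands on the side of O1, and in the second minimum H6 does. Barriers count from the first minimum, in gas-phase electronic energy, unless said otherwise. The step takes a climb of 16.7 kcal/mol in electronic energy to the saddle point and has 16.4 kcal/mol as the free energy of activation at 298 K (low modes treated after Grimme). The path started from a single initial conformer. The end lies at 0.5 kcal/mol in electronic energy against the start, which counts as level. In free energy at 298 K, the end minus the start is 0.9 kcal/mol. The forecast of 15.8 kcal/mol for the barrier in electronic energy was 0.9 kcal/mol too low. The potential was built to copy ωB97M-V in def2-TZVPD.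

The geometry along the path comes next. C4-N6 measures 1.45 Å at the saddle point, against 1.36 Å in the first minimum and 1.36 Å in the second minimum. On the axis at the transition state the forecaster offered 1.43 Å, which is 0.02 Å too short. The total of the bond angles around N6 reads about 335° at the transition state, against 360° in the first minimum and 360° in the second minimum. At the transition state C4-O1 is 1.20 Å; it is 1.22 Å in the first minimum and 1.22 Å in the second minimum. At the transition state C4-C7 comes to 1.50 Å; it is 1.52 Å in the first minimum and 1.51 Å in the second minimum. At the saddle point the torsion O1-C4-N6-H6 comes to 68°; it is about -175° in the first minimum and about 5° in the second minimum. The torsion angle O1-C4-N6-C3 is about 0° in the first minimum, -59° at the saddle point and about 175° in the second minimum. At the saddle point both groups on N6 lean toward O1, one on each face of the carbonyl plane. In the first minimum the tilt about N6-C3, counted from flat, is about 65°, at the saddle point about 35°, in the second minimum about 85°. Just one of the two paths over the top was followed. C7-C4 turns as well on the way, and the group joined through N6-C3 turns as well.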